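`O=[C:8]=[C:9](Cl)Cl.C[Si](C)(C)O[C:5]#[C:1]C(F)(F)F`

Two bonds have to be made, C9-C1 and C8-C5, and the reaction on our board is `O=[C:8]=[C:9](Cl)Cl.C[Si](C)(C)O[C:5]#[C:1]C(F)(F)F>>C[Si](C)(C)O[C:5]1=[C:1](C(F)(F)F)[C:9](Cl)(Cl)[C:8]1=O`. Nothing in the drawing breaks outright, yet C9-C8 drops to a single bond and C5-C1 goes from a triple bond to a double bond. C1 carries the trifluoromethyl group, C5 the trimethylsilyloxy group, C9 its two chlorines and C8 the carbonyl oxygen. Joining C9 to C1 and C8 to C5 closes a ring. The step drawn here, read from left to right, is a [2+2] cycloaddition of a ketene with an alkyne to a cyclobutenone.

We locate the saddle point and the minima on both sides at B3LYP-D3(BJ)/def2-SVP, and we keep those structures for everything that comes after; each other level on our board is a single point on them. Now we write up our questions. How high is the barrier at the level that found the structures? How far does that number differ from level to level? And what happens to the reaction energy as we go through the same list?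

Energies are given in electronic energy at B3LYP-D3(BJ)/def2-SVP in the gas phase and a barrier is counted from the complex of the two partners, unless something else is named. For the saddle point, the calculation finds a barrier of 20.3 kcal/mol above the complex of the two partners, in electronic energy at B3LYP-D3(BJ)/def2-SVP in the gas phase. For the step as a whole, we note a reaction energy that comes to -57.5 kcal/mol between the minima at the two ends of the path, in electronic energy at B3LYP-D3(BJ)/def2-SVP in the gas phase.

Now we take the other levels in turn, one basis set after another and then one functional after another. How high is the saddle point on the first of them? We write down a barrier of 19.9 kcal/mol above the complex of the two partners, in electronic energy at B3LYP/6-31G(d)//B3LYP-D3(BJ)/def2-SVP in the gas phase. Beside it goes a reaction energy that comes to -62.4 kcal/mol between the minima at the two ends of the path, in electronic energy at B3LYP/6-31G(d)//B3LYP-D3(BJ)/def2-SVP in the gas phase. Set against B3LYP-D3(BJ)/def2-SVP, B3LYP/6-31G(d)//B3LYP-D3(BJ)/def2-SVP moves the barrier, counted from the complex of the two partners, by 0.4 kcal/mol: the two values count as about the same; both barriers are in electronic energy in the gas phase.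

Next on the board comes another entry, with the same structures underneath. The climb from the complex comes out as a barrier of 21.9 kcal/mol above the complex of the two partners, in electronic energy at B3LYP-D3(BJ)/def2-TZVP//B3LYP-D3(BJ)/def2-SVP in the gas phase. And the step as a whole? We note a reaction energy that comes to -53.5 kcal/mol between the minima at the two ends of the path, in electronic energy at B3LYP-D3(BJ)/def2-TZVP//B3LYP-D3(BJ)/def2-SVP in the gas phase. Set against B3LYP-D3(BJ)/def2-SVP, B3LYP-D3(BJ)/def2-TZVP//B3LYP-D3(BJ)/def2-SVP raises the barrier, counted from the complex of the two partners, by 1.6 kcal/mol; both barriers are in electronic energy in the gas phase.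

Three entries remain, and we start on the first. Its entry for the saddle point is a barrier of 17.4 kcal/mol above the complex of the two partners, in electronic energy at PBE0-D3(BJ)/def2-TZVP//B3LYP-D3(BJ)/def2-SVP in the gas phase. Its entry for the step is a reaction energy that comes to -63.5 kcal/mol between the minima at the two ends of the path, in electronic energy at PBE0-D3(BJ)/def2-TZVP//B3LYP-D3(BJ)/def2-SVP in the gas phase. Set against B3LYP-D3(BJ)/def2-SVP, PBE0-D3(BJ)/def2-TZVP//B3LYP-D3(BJ)/def2-SVP lowers the barrier, counted from the complex of the two partners, by 2.9 kcal/mol; both barriers are in electronic energy in the gas phase.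

We turn to the next one, still on the structures we began with. Here the board gets a barrier of 25.9 kcal/mol above the complex of the two partners, in electronic energy at M06-2X/def2-TZVP//B3LYP-D3(BJ)/def2-SVP in the gas phase. Under it we write a reaction energy that comes to -54.3 kcal/mol between the minima at the two ends of the path, in electronic energy at M06-2X/def2-TZVP//B3LYP-D3(BJ)/def2-SVP in the gas phase. Set against B3LYP-D3(BJ)/def2-SVP, M06-2X/def2-TZVP//B3LYP-D3(BJ)/def2-SVP raises the barrier, counted from the complex of the two partners, by 5.6 kcal/mol; both barriers are in electronic energy in the gas phase.

That leaves the last entry in our list. The saddle point now stands at a barrier of 24.8 kcal/mol above the complex of the two partners, in electronic energy at ωB97X-D/def2-TZVP//B3LYP-D3(BJ)/def2-SVP in the gas phase. The two ends of our step give a reaction energy that comes to -59.5 kcal/mol between the minima at the two ends of the path, in electronic energy at ωB97X-D/def2-TZVP//B3LYP-D3(BJ)/def2-SVP in the gas phase. Set against B3LYP-D3(BJ)/def2-SVP, ωB97X-D/def2-TZVP//B3LYP-D3(BJ)/def2-SVP raises the barrier, counted from the complex of the two partners, by 4.5 kcal/mol; both barriers are in electronic energy in the gas phase.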